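I begin with what is drawn. The methyl member is `C=[C:5](/[C:8](C)=[N:4]/N)[CH:6](C)N` and gives `C=[C:5]=[C:8](C)[N:4](N)[CH:6](C)N`. The hydrogen member is `C=[C:5](/[C:8](C)=[N:4]/N)[CH2:6]N` and gives `C=[C:5]=[C:8](C)[N:4](N)[CH2:6]N`. In both reactants C6 is bonded to C5 and carries an amino group. C5 also bears a terminal methylene group and is bonded to C8. C8 carries a methyl group and a double bond to N4. N4 carries an amino group of its own.

Now the bonds. C6-N4 forms. C6-C5 breaks. The reacting atoms C6, C5, C8 and N4 make a ring of four atoms at the saddle point. In the product C5 sits in the middle of an allene, and C8-N4 has dropped from a double to a single bond.

What is changed? One group on C6: a methyl group in one member, a hydrogen in the other. C6 is the atom that gives up one bond and takes on the other. The change sits directly on a reacting atom.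

What would one expect from the structures alone? The forecaster pictured a saddle point in which C6 is partly detached from both C5 and N4. It reasoned that positive charge or radical character should build up on C6 there. The forecaster thought the amino group on C6 would help both members equally. The extra methyl group was expected to donate electron density to C6 at the saddle point, and it was thought to do little for the saturated C6 of the reactant. The forecaster judged that the added congestion around the four-atom ring should cost something, but that the electronic gain should outweigh it. I would therefore expect the methyl member to have the advantage.

I need energies now, and a convention for them: unless something else is named, an energy here is an electronic energy at B3LYP-D3/TZVP in the gas phase, and a barrier is counted from the reactant as the data set optimised it on its own. The energies are the RGD1 data set's own, at B3LYP-D3/TZVP; the set assigned each saddle point to its reaction with a trained classifier and reports no path followed from any of them at a DFT level; bond orders and charges are ours, at B3LYP-D3(BJ)/def2-SVP on the data set's geometries.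

On which member has the advantage: the blind forecast that the methyl member would have the lower barrier holds: the barrier in electronic energy at B3LYP-D3/TZVP in the gas phase (above the reactant as the data set optimised it on its own) for the hydrogen member, 82.7 kcal/mol, is higher than that for the methyl member, 78.3 kcal/mol. The calculation gives the difference directly: the barrier in electronic energy at B3LYP-D3/TZVP in the gas phase (above the reactant as the data set optimised it on its own) of the methyl member lies 4.4 kcal/mol below that of the hydrogen member. On the size of that gap: the blind forecast of 3.0 kcal/mol for the gap by which the methyl member would lie below the other, both barriers taken in electronic energy at B3LYP-D3/TZVP in the gas phase (above the reactant as the data set optimised it on its own), came out 1.4 kcal/mol too small, which counts as a hit.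

Next I set the two saddle points side by side. One definition comes in here: by bond order is meant the Wiberg bond order in the IAO basis, at B3LYP-D3(BJ)/def2-SVP on the data set's geometries. The group stands on C6. I ask about the breaking bond. The calculation finds that C6-C5 at the transition state of the hydrogen member, 2.59 Å, is shorter than that bond at the transition state of the methyl member, 2.66 Å. Then the forming bond, where C6-N4 at the transition state of the hydrogen member, 2.32 Å, is shorter than that bond at the transition state of the methyl member, 2.41 Å.

How do the two bonds stand within each member? For the methyl member, C6-C5 is further along than C6-N4 at the transition state of the methyl member. For the hydrogen member, C6-C5 is further along than C6-N4 at the transition state of the hydrogen member. On the average over both bonds, the mean share of their change in bond order that the two forming and breaking bonds have made at the transition state of the hydrogen member, 54%, and that at the transition state of the methyl member, 51%, are about the same. On the position of the saddle point, the transition state is central in both members. On how evenly the bonds change, the synchronicity at the transition state of the methyl member, 0.51, is smaller than that at the transition state of the hydrogen member, 0.60.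

I also compare the product side of the two members, and the calculation finds that the reaction energy in electronic energy at B3LYP-D3/TZVP in the gas phase (between the molecules of the two sides, each as the data set optimised it on its own) for the methyl member, 24.1 kcal/mol, is lower than that for the hydrogen member, 27.4 kcal/mol.

And the C6-C5 distance at the transition state, set beside the barrier?

In this pair the lower barrier in electronic energy at B3LYP-D3/TZVP in the gas phase goes with the longer C6-C5 distance at the transition state.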